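`Fc1cccc([C:2]#[N+:3][O-:4])c1.C1[CH:8]=[CH:5]1`

As drawn, the one substituent on the reacting atoms of the first molecule is an aryl ring: C2 of the nitrile oxide `Fc1cccc([C:2]#[N+:3][O-:4])c1` carries a phenyl ring with a fluorine atom at the meta position, with one ring carbon between the carbon bearing fluorine and the carbon attached to C2. C2 is joined to N3 by a triple bond, and N3, with a formal positive charge, is joined to O4, which has a formal negative charge. N3 and O4 carry no other group. The partner is cyclopropene, `C1[CH:8]=[CH:5]1`, a ring of three carbon atoms. Its double bond joins C8 and C5, each of which carries one hydrogen, and the third ring atom is a methylene carbon bonded to both of them.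

The whole change is written `Fc1cccc([C:2]#[N+:3][O-:4])c1.C1[CH:8]=[CH:5]1>>Fc1cccc([C:2]2=[N:3][O:4][C@@H:5]3C[C@H:8]23)c1`. In this step C2-C8 forms and O4-C5 forms, so two new bonds join the two molecules, and C2, N3, O4, C5 and C8 make up a ring of five atoms at the transition state. C8-C5 drops to a single bond, and C2-N3, a triple bond in the drawn nitrile oxide, stands as a double bond in the product.

The product `Fc1cccc([C:2]2=[N:3][O:4][C@@H:5]3C[C@H:8]23)c1` is bicyclic. Its five-membered ring runs through C2, N3, O4, C5 and C8, and it shares one edge with a three-membered ring whose third atom is the methylene carbon of the cyclopropene. N3 and O4 are neutral as drawn, and O4 is bonded to both N3 and C5. The aryl ring stays on C2, with its fluorine in the same meta position. C8 stands next to C2 and keeps its hydrogen, C5 bears O4 and keeps its hydrogen, and the methylene group bridges C5 and C8.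

A card of this reaction's class is counted over 54 reactions that we have computed ourselves, each with a path that joins its two ends; each is, as drawn, a 1,3-dipolar cycloaddition of a nitrile oxide to an alkene; all of them pair a nitrile oxide with a cyclopropene. Energies are electronic energies at ωB97M-V/def2-TZVP//B3LYP-D3(BJ)/def2-SVP in the gas phase; a barrier counts from the separated molecules. From 8.6 kcal/mol to 12.7 kcal/mol run the middle eight tenths of the card's barriers; the median of all is 9.7 kcal/mol. As an estimate for a member left out, the median of the others has a mean absolute error of 1.4 kcal/mol; for 70% of the members it lies within two kcal/mol. Left out in its turn, this reaction is given 9.7 kcal/mol. Calculated, the barrier is 9.3 kcal/mol. Against the card's middle eight tenths this barrier lies inside the span. The estimate is 0.4 kcal/mol too high; this miss is smaller than the card's mean error, 1.4 kcal/mol. At the saddle point, for C2-C8 eight of ten of the card's reactions have 2.26 Å to 2.31 Å, the card estimates 2.28 Å, and the calculation gives 2.28 Å; for O4-C5 eight of ten of the card's reactions have 2.35 Å to 2.52 Å, the card estimates 2.43 Å, and the calculation gives 2.43 Å. By how far its bonds have changed, this is an early transition state.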